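`CO[C:4](=O)[C@@:5]1(C)[CH:6]=[CH:9][C:2](c2cc(F)cc(F)c2)=[CH:1]1>>CO[C:4](=O)[C@H:1]1[C:5](C)=[CH:6][CH:9]=[C:2]1c1cc(F)cc(F)c1`

`CO[C:4](=O)[C@@:5]1(C)[CH:6]=[CH:9][C:2](c2ccccc2Cl)=[CH:1]1>>CO[C:4](=O)[C@H:1]1[C:5](C)=[CH:6][CH:9]=[C:2]1c1ccccc1Cl`

The two reactions drawn here belong to one class: read from left to right, each is a [1,5]-sigmatropic shift of an acyl group around a cyclopentadiene ring.

The two structures differ in one group, the aryl ring on C2: the 3,5-difluorophenyl member carries a fluorine on each of the two ring positions meta to the point of attachment, and the 2-chlorophenyl member carries a chlorine on a ring position directly next to the point of attachment. The rest of the reactant is the same in both. Each molecule is built on a five-membered carbon ring that holds two double bonds. The ring double bonds lie between C6 and C9 and between C1 and C2. C5 is the saturated ring carbon; it bears a methyl group and a methyl ester group, which is attached through its carbonyl carbon C4. In both members C4-C1 forms and C4-C5 breaks, so the ester group passes from C5 to the neighbouring ring carbon C1. C5-C6 rises to a double bond, and C2-C9 rises to a double bond. C1-C2 drops to a single bond, and C9-C6 drops to a single bond. The aryl group sits on C2, directly next to C1, the atom that gains the new bond to C4, and C1 separates C2 from C5, the atom that loses its bond to C4. Each product is an isomer of its reactant: the saturated ring carbon is now C1, which bears the ester group and a hydrogen, with the methyl group on C5 and the aryl group on C2.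

Both members' barriers are counted from the reactant at its lowest located minimum; electronic energy and the gas phase hold for every barrier here; no lower barrier is named where the two lie within 1.0 kcal/mol; one set of geometries, from B3LYP-D3(BJ)/def2-SVP, serves both levels. At B3LYP/def2-SVP the calculation gives 26.3 kcal/mol for the 3,5-difluorophenyl member and 26.0 kcal/mol for the 2-chlorophenyl member: 0.3 kcal/mol apart, and so too close to call. At B3LYP-D3(BJ)/def2-SVP one finds a barrier of 26.5 kcal/mol for the 3,5-difluorophenyl member and of 25.1 kcal/mol for the 2-chlorophenyl member; the 2-chlorophenyl member's is the lower by 1.4 kcal/mol. From B3LYP/def2-SVP to B3LYP-D3(BJ)/def2-SVP the 3,5-difluorophenyl member's barrier moves by +0.2 kcal/mol and the 2-chlorophenyl member's by -0.9 kcal/mol; the gap between the two, counted as the 2-chlorophenyl member's barrier less the 3,5-difluorophenyl member's, changes from -0.3 kcal/mol to -1.4 kcal/mol, by 1.1 kcal/mol. Over 155 counted pairs, made of 129 reactions of this class, 0.6 kcal/mol is the median size of a barrier's move and 0.3 kcal/mol that of a gap's; eight of ten gaps move by 0.6 kcal/mol or less; 65 of the pairs have a gap that is called at B3LYP/def2-SVP: at B3LYP-D3(BJ)/def2-SVP the order is kept in 56 of these, turned round in none and too close to call in 9; this pair is among those counted. When a further pair of the class is taken up, the estimate of the gap at B3LYP-D3(BJ)/def2-SVP is the gap at B3LYP/def2-SVP, to within 0.6 kcal/mol in eight cases of ten; a single barrier is another matter: its median move, 0.6 kcal/mol, is at least twice the gap's, 0.3 kcal/mol; what is counted is how the change of level carries through a pair, not the error of either level. For this pair the gap's move is 1.1 kcal/mol: beyond the 0.6 kcal/mol of eight in ten; too close to call at B3LYP/def2-SVP, the pair's order is called at B3LYP-D3(BJ)/def2-SVP: the 2-chlorophenyl member has the lower barrier.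

How often such an estimate holds was counted on some computed cases of the class; for further cases it may hold less often.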